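I start with the drawn structures. The dipole is `[CH:8]#[N+:2][NH-:3]`: C8 carries one hydrogen, N2 bears the positive formal charge, N3 carries a hydrogen and the negative formal charge. The alkene is `C/[CH:7]=[CH:5]/[N+](=O)[O-]`. A methyl group sits on C7. A nitro group sits on C5. The product is `C[C@H:7]1[CH:8]=[N:2][NH:3][C@@H:5]1[N+](=O)[O-]`, a ring of five atoms as drawn. Two bonds must form: C8-C7 forms and N3-C5 forms. The formal charges on N2 and N3 are gone in the product.

What would one expect from this alone? The forecaster reasoned that the nitro group pulls density away from the alkene, and that this should make the carbon remote from it the electrophilic end. It thought that the carbon terminus of the dipole would be its nucleophilic end, so the given pairing should join suited ends. The methyl group was expected to damp this only slightly. The forecaster concluded that the climb should be small. For the energy released, the forecaster argued that pi bonds would be traded for sigma bonds, that the charge separation would vanish, and that the new ring should be a comfortable one. It expected a strongly negative reaction energy.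

Now I need a convention: barriers are counted from the separated molecules; unless something else is named they are given in electronic energy, in the gas phase, at ωB97M-V/def2-TZVP//B3LYP-D3(BJ)/def2-SVP. At the saddle point the reacting atoms form a ring of five atoms, and there I find a barrier of 4.6 kcal/mol in electronic energy above the separated molecules at ωB97M-V/def2-TZVP//B3LYP-D3(BJ)/def2-SVP in the gas phase. The blind forecast of 8.0 kcal/mol for the barrier in electronic energy above the separated molecules at ωB97M-V/def2-TZVP//B3LYP-D3(BJ)/def2-SVP in the gas phase was 3.4 kcal/mol too high. On the energy of the whole step: the blind forecast of -53.0 kcal/mol for the reaction energy in electronic energy between the separate, relaxed molecules of the two sides at ωB97M-V/def2-TZVP//B3LYP-D3(BJ)/def2-SVP in the gas phase was 17.6 kcal/mol too high.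

Next I walk through the kinds of energy. With vibrations included, going from electronic energy to electronic energy with zero-point energy at B3LYP-D3(BJ)/def2-SVP in the gas phase raises the barrier, counted from the separated molecules, by 1.6 kcal/mol. The enthalpy of activation is the enthalpy of the saddle point minus that of the starting molecules, thermal terms included. For this step, going from electronic energy to enthalpy at B3LYP-D3(BJ)/def2-SVP in the gas phase moves the barrier, counted from the separated molecules, by 0.8 kcal/mol, which counts as about the same. Then comes the free energy, and the same saddle point has a barrier of 17.8 kcal/mol in free energy (harmonic, 1 atm) above the separated molecules at ωB97M-V/def2-TZVP//B3LYP-D3(BJ)/def2-SVP in the gas phase. Treating the low modes differently leaves a barrier of 18.1 kcal/mol in free energy (low modes after Grimme, 1 atm) above the separated molecules at ωB97M-V/def2-TZVP//B3LYP-D3(BJ)/def2-SVP in the gas phase. Changing the standard state brings a barrier of 15.9 kcal/mol in free energy (harmonic, 1 M) above the separated molecules at ωB97M-V/def2-TZVP//B3LYP-D3(BJ)/def2-SVP in the gas phase.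

I close with the levels, geometries unchanged: the barrier in electronic energy above the separated molecules in the gas phase, always with the saddle point and the minima on both sides as optimised at B3LYP-D3(BJ)/def2-SVP, comes to 0.9 kcal/mol at B3LYP-D3(BJ)/def2-SVP, 4.9 kcal/mol at M06-2X/def2-TZVP, 4.3 kcal/mol at ωB97X-D/6-311+G(d,p), 3.6 kcal/mol at ωB97X-D/def2-SVP and 4.6 kcal/mol at ωB97M-V/def2-TZVP.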